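`CC(C)(C)[S@:1](=O)[O:2][CH2:6][CH:4]=[C:8](C)C`

Start with what stays the same. Both reactants carry the same chain: S1 holds one oxo oxygen and O2, O2 is joined to C6, C6 to C4, C4 is double-bonded to C8, and C8 bears two methyl groups. I write out the tert-butyl reaction: `CC(C)(C)[S@:1](=O)[O:2][CH2:6][CH:4]=[C:8](C)C>>CC(C)(C)[S:1](=O)([C:8](C)(C)[CH:4]=[CH2:6])=[O:2]`. The cyanomethyl reaction: `C[C:8](C)=[CH:4][CH2:6][O:2][S@@:1](=O)CC#N>>C[C:8](C)([CH:4]=[CH2:6])[S:1](=O)(CC#N)=[O:2]`.

I read the bonds off the drawing. C8-S1 forms. C6-O2 breaks. C4-C6 gains double-bond character, O2-S1 rises to a double bond, and C8-C4 drops to a single bond, all in the same step. At the transition state the reacting atoms form a ring of five atoms in both members.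

One thing differs: the group on S1. S1 gains a bond, and the group sits right on that atom. What does the swap do to the barrier? How far has the new bond at S1 come in each member? What charge does S1 carry? Where does each step end?

Barrier now, and for that I need the calculation: what follows is electronic energy at ωB97M-V/def2-TZVP on geometries from B3LYP-D3(BJ)/def2-SVP in the gas phase, with each barrier counted from the reactant at its lowest located minimum, wherever nothing else is named. Here, going from the cyanomethyl member to the tert-butyl member raises the barrier in electronic energy above the reactant at its lowest located minimum at ωB97M-V/def2-TZVP//B3LYP-D3(BJ)/def2-SVP in the gas phase by 1.3 kcal/mol, from 32.5 kcal/mol to 33.8 kcal/mol.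

Next, each transition state in turn. For progress and charge, bond orders are Wiberg bond orders in the IAO basis and charges are IAO charges, at B3LYP-D3(BJ)/def2-SVP. The group stands on S1. The bond I ask about now is C8-S1, set against C6-O2. At the transition state of the cyanomethyl member, C8-S1 is less advanced than C6-O2. For the other member, C6-O2 is further along than C8-S1 at the transition state of the tert-butyl member. I place both on the path: the transition state is central in both members. Side by side, the two members are about the same in the share of its change in bond order that C8-S1 has made, the share of its change in bond order that C6-O2 has made, the charge on C8, the charge on C6 and the charge on O2, all at the transition state.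

That leaves the atom that carries the group. What charge sits on S1? The charge on S1 at the transition state of the tert-butyl member, 1.33 e, is more negative than that at the transition state of the cyanomethyl member, 1.39 e.

Now the end of the step. What does each member come to? The reaction energy in electronic energy between the reactant and the product, each at its lowest located minimum at ωB97M-V/def2-TZVP//B3LYP-D3(BJ)/def2-SVP in the gas phase for the tert-butyl member, -5.8 kcal/mol, is higher than that for the cyanomethyl member, -7.3 kcal/mol.

One last question: what do the barriers look like with the method that built the geometries? The barrier in electronic energy above the reactant at its lowest located minimum at B3LYP-D3(BJ)/def2-SVP in the gas phase for the cyanomethyl member, 31.7 kcal/mol, and that for the tert-butyl member, 31.2 kcal/mol, are about the same.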